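`C=[C:8]1[O:3][C:4](=O)N[N:7]1C`

I start where the forecaster started, with the ring coming apart. The forecaster pictured a five-membered ring splitting into a three-membered ring and a small unsaturated fragment. It reasoned that the small ring would be a poor trade for the relaxed one. It thought that the departing fragment would not make up the cost. So the forecaster expected a product-like transition state, with the breaking bonds stretched and the new bond developed. For the barrier, the forecaster argued that two bonds break while only one forms, and it expected the climb to be steep on that account. It also reasoned that the carbonyl on C4 conjugates with O3, so that cutting C4-O3 would cost extra. For the lengths, the forecaster assumed that the methylene-bearing carbon would leave readily as it turns into the centre of the fragment, and it guessed that N7-C8 would be stretched further than C4-O3.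

Now I go through it myself, from the drawing. The reactant is `C=[C:8]1[O:3][C:4](=O)N[N:7]1C`. I walk the ring: C8, O3, C4, a nitrogen with its hydrogen, N7, back to C8. Five atoms. C8 carries the exocyclic methylene group. N7 carries the methyl group. C4 carries the carbonyl oxygen.

The products are `C[N:7]1N[C:4]1=O` and `C=[C:8]=[O:3]`. I check what must change. N7-C4 forms. That closes the three-membered ring of N7, its neighbour nitrogen and C4. C4-O3 breaks. N7-C8 breaks. C8 and O3 leave as a pair, still carrying the methylene group. The reacting atoms are N7, C4, O3 and C8, and at the transition state they form a ring of four atoms. Good. That is the bookkeeping.

Next question: what does the saddle point look like? I take the oxygen side. In the optimised reactant I find C4-O3 at 1.37 Å at the reactant end of the path. At the saddle point the same bond appears as C4-O3 at 2.17 Å at the transition state. On this distance, the forecast of 1.95 Å for C4-O3 came out 0.22 Å too short.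

Then the nitrogen side. The starting geometry has N7-C8 at 1.41 Å at the reactant end of the path. The saddle point has N7-C8 at 1.52 Å at the transition state. The forecast of 2.05 Å for N7-C8 came out 0.53 Å too long.

The forming bond remains. The saddle point shows N7-C4 at 1.56 Å. The closed ring ends with N7-C4 at 1.38 Å at the product end of the path.

Lengths are one measure. I want bond orders too, and I fix the convention: charges are IAO charges and bond orders are Wiberg bond orders in the IAO basis, at B3LYP-D3(BJ)/def2-SVP. For the two breaking bonds, the bond order of C4-O3 at the transition state, 0.19, is smaller than that of N7-C8, 0.82. In terms of progress, C4-O3 has covered 81% of the way to its product bond order at the transition state, and N7-C8 has covered 24% of the way to its product bond order. For the new bond, N7-C4 has covered 64% of the way to its product bond order. The pair that leaves shows a C8-O3 bond order of 1.37. As to the sequence, along the path N7-C8 lags behind C4-O3, and along the path N7-C8 lags behind N7-C4. Still, the path has a single stage.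

What moves at the top? The saddle point has a single imaginary frequency of 287i cm-1. Within that motion, of the stretching of the three forming and breaking bonds in the imaginary mode, C4-O3 makes up 80%.

I look at O3 as well. It begins with a charge of -0.30 e on O3 at the reactant end of the path. At the saddle point it carries a charge of -0.56 e on O3 at the transition state.

Where on the path does the saddle point sit? Averaging the bonds, the three forming and breaking bonds have made 56% of their change in bond order on average. For the position, then, the blind forecast that the transition state would be late does not hold: this is a central transition state.

Now the energies. The convention comes once: what follows is electronic energy at ωB97M-V/def2-TZVP on geometries from B3LYP-D3(BJ)/def2-SVP in the gas phase wherever nothing else is named, with each barrier counted from the minimum at the reactant end of the path. The far end of the path lies at a reaction energy of 49.1 kcal/mol in electronic energy between the minima at the two ends of the path at ωB97M-V/def2-TZVP//B3LYP-D3(BJ)/def2-SVP in the gas phase. How high is the top? A check with another functional yields a barrier of 68.3 kcal/mol in electronic energy above the minimum at the reactant end of the path at M06-2X/def2-TZVP//B3LYP-D3(BJ)/def2-SVP in the gas phase. The reference calculation gives a barrier of 67.3 kcal/mol in electronic energy above the minimum at the reactant end of the path at ωB97M-V/def2-TZVP//B3LYP-D3(BJ)/def2-SVP in the gas phase. Against that height, the blind forecast of 55.0 kcal/mol for the barrier in electronic energy above the minimum at the reactant end of the path at ωB97M-V/def2-TZVP//B3LYP-D3(BJ)/def2-SVP in the gas phase came out 12.3 kcal/mol too low.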